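Look at what sits on the reacting atoms in `O=[S@@:5]1[O:6][CH2:1][CH:3]=[CH:9][C@H:2]1c1cccc(Cl)c1>>O=[S:5]=[O:6].Clc1cccc(/[CH:2]=[CH:9]/[CH:3]=[CH2:1])c1`. The step drawn here, read from left to right, is a retro-hetero-Diels-Alder loss of sulfur dioxide from a sultine to a diene. What does C2 carry? You find a phenyl ring with a chlorine meta to its point of attachment, one hydrogen, and S5. C1 is a methylene group, bonded to O6 and C3. S5 carries an oxygen of its own, doubly bonded and outside the ring, besides its single bonds to O6 and C2. And the molecule on the left? It is a ring of six atoms, S5, O6, C1, C3, C9 and C2, with one carbon-carbon double bond, C9-C3. What stands on the right? You have two molecules. One is `O=[S:5]=[O:6]`, sulfur dioxide, which holds S5 and O6, with both oxygens doubly bonded to sulfur. The other is the diene `[CH2:1]=[CH:3]/[CH:9]=[CH:2]/c1cccc(Cl)c1`, an open chain of four carbons with the chlorophenyl group on C2 and a methylene end at C1. Which bonds are gone? C2-S5 breaks and C1-O6 breaks. And what is new? C2-C9 rises to a double bond, drawn trans, and C3-C1 rises to a double bond. C9-C3 drops to a single bond, and O6-S5 rises to a double bond. Reaction energies are differences between the separate, relaxed molecules of the two sides; all energies are electronic energies in the gas phase; the geometries come from B3LYP-D3(BJ)/def2-SVP and stay the same at both levels. For this step the calculation gives a reaction energy of 2.4 kcal/mol at B3LYP/def2-SVP and of 11.5 kcal/mol at B3LYP-D3(BJ)/def2-SVP, a shift of +9.1 kcal/mol. Within the class, over 326 counted steps, the shift has its median at +7.7 kcal/mol; +6.0 kcal/mol to +8.9 kcal/mol holds eight of ten; among those counted, this step lies over that span. On a further step of the class, the class's rule gives that step's reaction energy at B3LYP-D3(BJ)/def2-SVP as the one at B3LYP/def2-SVP plus 7.7 kcal/mol, give or take 1.7 kcal/mol, as far as that span reaches from the median; such a margin covers the move from one level to the other and says nothing of the error left at the second. Worked on this step, 2.4 kcal/mol plus 7.7 kcal/mol makes 10.1 kcal/mol; the calculation at B3LYP-D3(BJ)/def2-SVP has 11.5 kcal/mol; the difference, 1.4 kcal/mol, is inside the margin; a step beyond the span's end nearer the median can still lie inside the margin, which is the span's longer side. Oxidised sulfur needs a larger basis than def2-SVP. With the geometries unchanged, a better level, ωB97M-V/def2-TZVP, gives this step a reaction energy of +6.3 kcal/mol.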